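I start with what is drawn. The reactant is `C=C(C)[C:1]1=[C:8]([NH2:3])[CH:6]1C`. It holds a ring made of C1, C8 and C6. C1 and C8 share the ring's double bond. C1 carries an isopropenyl group. C8 carries the amino group, with N3 bonded to it. C6 is the saturated ring carbon, and it bears a methyl group and one hydrogen.

Now the product, `C=C(C)/[C:1]([C-:8]=[NH2+:3])=[CH:6]\C`. The ring is gone. C6-C8 breaks. C6-C1 rises to a double bond. C1-C8 drops to a single bond. C8-N3 rises to a double bond. As drawn, C8 ends with a formal negative charge and only two neighbours, C1 and N3. N3 ends with a formal positive charge. The isopropenyl group stays on C1, next to the new double bond to C6. The methyl group stays on C6.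

I note the shape of the saddle point. The reacting atoms there form a ring of three atoms.

One bond breaks and no bond forms. How high is the climb for that? And how does the number move when the level changes while the geometries stay as they are? I need a convention before any energy: energies are given in electronic energy at B3LYP-D3(BJ)/def2-SVP in the gas phase, unless something else is named, and a barrier is counted from the minimum at the reactant end of the path.

I take the geometry's own level as my reference point. For the ring opening the calculation gives a 35.3 kcal/mol barrier in electronic energy above the minimum at the reactant end of the path at B3LYP-D3(BJ)/def2-SVP in the gas phase. Where does the product end of the path lie? The calculation gives an 8.7 kcal/mol reaction energy in electronic energy between the minima at the two ends of the path at B3LYP-D3(BJ)/def2-SVP in the gas phase.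

Now I move on to the second level. The calculation then gives a 35.9 kcal/mol barrier in electronic energy above the minimum at the reactant end of the path at B3LYP/def2-SVP//B3LYP-D3(BJ)/def2-SVP in the gas phase. How do these two barriers stand to each other? The calculation finds that at B3LYP-D3(BJ)/def2-SVP, in electronic energy, the D3(BJ) dispersion term moves the barrier, counted from the minimum at the reactant end of the path, by 0.6 kcal/mol, which counts as about the same. For the two ends of the path the calculation gives a 10.3 kcal/mol reaction energy in electronic energy between the minima at the two ends of the path at B3LYP/def2-SVP//B3LYP-D3(BJ)/def2-SVP in the gas phase.

Now the third level. Here the calculation gives a 39.3 kcal/mol barrier in electronic energy above the minimum at the reactant end of the path at M06-2X/def2-TZVP//B3LYP-D3(BJ)/def2-SVP in the gas phase. For the two ends it gives a 10.7 kcal/mol reaction energy in electronic energy between the minima at the two ends of the path at M06-2X/def2-TZVP//B3LYP-D3(BJ)/def2-SVP in the gas phase. What is the shift in the barrier against my reference point? The calculation finds that, set against B3LYP-D3(BJ)/def2-SVP, M06-2X/def2-TZVP//B3LYP-D3(BJ)/def2-SVP raises the barrier, counted from the minimum at the reactant end of the path, by 4.0 kcal/mol, both in electronic energy in the gas phase.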